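The forecaster had the drawn structures, the bonds that change, the level and the medium, and it had no number from the calculation. The step it looked at is `CS[C:6]([O:5][C@@H:1](CC(=O)C(F)(F)F)[CH2:2]C)=[S:7]>>C/[CH:2]=[CH:1]\CC(=O)C(F)(F)F.CS[C:6](=[O:5])[SH:7]`. The step drawn here, read from left to right, is a Chugaev elimination.

Start with the left-hand molecule. C1 carries O5, and O5 is joined to C6. C6 also holds S7 by a double bond and carries a methylthio group. Next to C1 stands C2, which bears H2 and a methyl group. C1 also bears a methylene that leads to a ketone with a trifluoromethyl group. Three drawn bonds change outright: H2-S7 forms, while H2-C2 and C1-O5 break. In the drawn products, C2-C1 and O5-C6 are double bonds and C6-S7 is a single bond. At the transition state the reacting atoms S7, H2, C2, C1, O5 and C6 form a ring of six atoms.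

From these structures the forecaster reasoned that S7 is a weak base and that the carbon-oxygen bond is strong. It concluded that these two features would set the height of the barrier. The forecaster expected a minor effect on the barrier from the trifluoromethyl ketone one carbon removed. The forecaster assumed that sulfur-hydrogen bonding and carbon-oxygen cleavage would be roughly synchronous, and it expected C1-O5 to be stretched but unbroken at the transition state. The forecaster reasoned that sulfur forms long bonds, and it expected H2-S7 to stay appreciably longer there than a finished bond. With all three changing bonds partly developed and the alkene unfinished, the transition state should be central.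

Now to the calculation, and to the energies. For these, energies are given in electronic energy at B3LYP-D3(BJ)/def2-TZVP//B3LYP-D3(BJ)/def2-SVP in the gas phase and a barrier is counted from the reactant at its lowest located minimum, unless something else is named. How high is the climb? The barrier in electronic energy above the reactant at its lowest located minimum in the gas phase, always with the saddle point and the minima on both sides as optimised at B3LYP-D3(BJ)/def2-SVP, comes to 37.9 kcal/mol at B3LYP-D3(BJ)/def2-SVP, 40.9 kcal/mol at PBE0-D3(BJ)/def2-SVP, 40.9 kcal/mol at PBE0-D3(BJ)/def2-TZVP, 45.1 kcal/mol at ωB97M-V/def2-TZVP and 37.3 kcal/mol at B3LYP-D3(BJ)/def2-TZVP. The blind forecast of 36.0 kcal/mol for the barrier in electronic energy above the reactant at its lowest located minimum at B3LYP-D3(BJ)/def2-TZVP//B3LYP-D3(BJ)/def2-SVP in the gas phase came out 1.3 kcal/mol too low, which counts as a hit.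

The step as a whole comes with a reaction energy of 10.0 kcal/mol at B3LYP-D3(BJ)/def2-TZVP//B3LYP-D3(BJ)/def2-SVP in the gas phase, in electronic energy, between the separate, relaxed molecules of the two sides. Next, the medium. Going from the gas phase to a conductor-like polarizable continuum model of acetonitrile at B3LYP-D3(BJ)/def2-SVP, in electronic energy, lowers the barrier, counted from the reactant at its lowest located minimum, by 2.9 kcal/mol. Going from the gas phase to a conductor-like polarizable continuum model of toluene at B3LYP-D3(BJ)/def2-SVP, in electronic energy, lowers the barrier, counted from the reactant at its lowest located minimum, by 1.3 kcal/mol.

Now the distances inside the ring. For the new bond to hydrogen, the path shows an H2-S7 distance of 1.36 Å at the product end of the path and an H2-S7 distance of 1.91 Å at the transition state. The forecast of 1.65 Å for H2-S7 came out 0.26 Å too short. For the carbon-oxygen bond, the path has a C1-O5 distance of 1.46 Å at the reactant end of the path, then a C1-O5 distance of 2.07 Å at the transition state. The forecast of 1.95 Å for C1-O5 came out 0.12 Å too short, which counts as a hit. The remaining bond to hydrogen has an H2-C2 distance of 1.10 Å at the reactant end of the path and an H2-C2 distance of 1.20 Å at the transition state.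

Distances tell only part of what a bond is doing, so bond orders come next. Here, the bond orders are of Wiberg's kind, in the IAO basis and the charges are IAO charges, at B3LYP-D3(BJ)/def2-SVP. The optimised saddle point has an H2-S7 bond order of 0.25 at the transition state, an H2-C2 bond order of 0.64 and a C1-O5 bond order of 0.31. The charge on the oxygen is worth a look too: the calculation has -0.30 e on O5 at the reactant end of the path and -0.46 e on O5 at the transition state.

What about the sequence of events? Along the path the bonds change in one stage. Along the path C1-O5 changes before H2-S7, and along the path H2-C2 and H2-S7 change together.

How far has each bond come? H2-S7 has covered 26% of the way to its product bond order at the transition state, and H2-C2 has covered 31% of the way to its product bond order. C1-O5 has covered 64% of the way to its product bond order. Sulfur-hydrogen bonding and carbon-oxygen cleavage are thus less synchronous than the forecaster assumed, with the cleavage ahead. On average the three forming and breaking bonds stand at 40% of their change in bond order. The blind forecast that the transition state would be central holds: this is a central transition state.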